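Student: How close can one get to the barrier and the transition-state geometry of this rearrangement from the drawn structures alone?

Tutor: Let us follow somebody who tried. The forecaster thought at once of a sigmatropic shift along a chain of six carbon atoms. The whole step is `C=[C:3]=[CH:2][CH2:4][CH2:8][CH:6]=[CH2:9]>>C=[C:3]([CH:2]=[CH2:4])[CH2:9][CH:6]=[CH2:8]`. The reactant `C=[C:3]=[CH:2][CH2:4][CH2:8][CH:6]=[CH2:9]` carries a cumulated pair of double bonds at one end of the chain and a terminal double bond at the other end. In the product `[CH2:8]=[CH:6][CH2:9][C:3](=C)[CH:2]=[CH2:4]` the carbon C3 holds a methylene group, a vinyl group and an allyl group. Reading the two drawings against each other, C3-C9 forms and C4-C8 breaks. C2-C4 rises to a double bond, and so does C8-C6. C3-C2 drops to a single bond, and C6-C9 does likewise. The six reacting atoms are C3, C2, C4, C8, C6 and C9, and they close a ring at the transition state.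

Now the reasoning toward the guesses. The forecaster reasoned that the step should release energy, since the cumulated double bonds would be traded for a conjugated diene. From that release it inferred that the transition state should lie on the reactant side of the path. The breaking bond was therefore expected to be stretched only a little there, and the forming bond was expected to be still long. The forecaster argued that the middle carbon of the cumulated unit would be a good partner for a new bond, and that this should bring the barrier below that of a plain rearrangement of this kind. Those were the four commitments: a barrier, two distances and a position on the path.

Then comes the calculation, geometry before energy. The transition state is a chair of six atoms with a single imaginary frequency of 426i cm-1. The calculation gives C3-C9 at 1.82 Å and C4-C8 at 1.73 Å at the transition state. For reference, it places C4-C8 at 1.54 Å at the reactant end of the path, and it places C3-C9 at 1.52 Å at the product end of the path. To say how far each bond has come we need a convention: bond orders are Wiberg bond orders in the IAO basis and charges are IAO charges, at B3LYP-D3(BJ)/def2-SVP. On that scale the calculation finds that C3-C9 stands at 61% of its change in bond order at the transition state, while C4-C8 stands at 25% of its change in bond order. Over the pair, the two forming and breaking bonds have made 43% of their change in bond order on average. The calculation also shows that along the path the bonds change in one stage. The motion at the saddle point can be divided between the two bonds: C3-C9 makes up 78% of the stretching of the two forming and breaking bonds in the imaginary mode. The charges on the bond-forming carbons are 0.02 e on C3 at the transition state and -0.24 e on C9.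

Student: And how high is the climb?

Tutor: A convention again, before any energy: unless something else is named, an energy here is an electronic energy at M06-2X/def2-TZVP on geometries from B3LYP-D3(BJ)/def2-SVP in the gas phase, and a barrier is counted from the reactant at its lowest located minimum. The calculation gives a barrier of 33.9 kcal/mol in electronic energy above the reactant at its lowest located minimum at M06-2X/def2-TZVP//B3LYP-D3(BJ)/def2-SVP in the gas phase. For the step as a whole it gives a reaction energy of -12.7 kcal/mol in electronic energy between the separate, relaxed molecules of the two sides at M06-2X/def2-TZVP//B3LYP-D3(BJ)/def2-SVP in the gas phase. It is fair to ask how much the choice of functional matters, and on this one geometry the barrier in electronic energy above the reactant at its lowest located minimum in the gas phase comes to 29.9 kcal/mol at B3LYP-D3(BJ)/def2-SVP, 32.3 kcal/mol at M06-2X/6-31G(d), 28.4 kcal/mol at PBE0-D3(BJ)/def2-TZVP, 34.5 kcal/mol at ωB97M-V/def2-SVP and 33.9 kcal/mol at M06-2X/def2-TZVP. A surrounding medium was tried too: going from the gas phase to the SMD (solvation model based on density) continuum model of acetonitrile at B3LYP-D3(BJ)/def2-SVP, in electronic energy, moves the barrier by 0.7 kcal/mol, which counts as about the same.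

Student: So what became of each guess?

Tutor: Take them one at a time. On the height of the climb, the blind forecast of 29.0 kcal/mol for the barrier in electronic energy above the reactant at its lowest located minimum at M06-2X/def2-TZVP//B3LYP-D3(BJ)/def2-SVP in the gas phase came out 4.9 kcal/mol too low. On the forming bond, the blind forecast of 2.15 Å for C3-C9 at the transition state came out 0.33 Å too long. On the breaking bond, the forecast of 1.95 Å for C4-C8 came out 0.22 Å too long. On where the saddle point lies along the path, the blind forecast that the transition state would be early does not hold: the transition state is central.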